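In `[CH:4]#[N+:2][NH-:1].Fc1ccc([C:5]#[CH:7])cc1>>Fc1ccc(-[c:5]2[cH:4][n:2][nH:1][cH:7]2)cc1`, hydrogen is the only substituent on the end atoms C4 and N1 of the chain C4, N2, N1, and the alkyne has two different ends: C5 bears an aryl group and C7 bears hydrogen. The aryl group on C5 is a para-fluorophenyl group, with the fluorine on the ring carbon opposite the carbon bonded to C5. The central atom N2 carries no hydrogen and no substituent.

As drawn, from left to right, this step is a 1,3-dipolar cycloaddition of a nitrile imine to an alkyne.

The nitrile imine `[CH:4]#[N+:2][NH-:1]` is drawn with a triple bond between C4 and N2, a formal positive charge on N2 and a formal negative charge on N1. The alkyne `Fc1ccc([C:5]#[CH:7])cc1` is neutral, with its triple bond between C5 and C7. Two new bonds form in this step: C4-C5 joins the carbon end of the nitrile imine to the aryl-bearing alkyne carbon, and N1-C7 joins the nitrogen end to the alkyne carbon that bears hydrogen. The two partners are thus linked at both ends, and a five-membered ring closes in the product `Fc1ccc(-[c:5]2[cH:4][n:2][nH:1][cH:7]2)cc1`. Going round that ring, N1 is bonded to N2, N2 to C4, C4 to C5, C5 to C7, and C7 back to N1.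

C4-N2 goes from a triple bond to a ring bond, drawn as a double bond in one way of writing the ring, and C5-C7 goes from a triple bond to a ring bond in the same way. N1 and N2 remain bonded to one another. Both formal charges are absent from the product, which is neutral. Each hydrogen stays on its atom: C4, N1 and C7 each still carry one in the product, and no hydrogen moves. The para-fluorophenyl group stays on C5, which now lies between C4 and C7, two bonds from each nitrogen. At the saddle point the reacting atoms form a ring of five atoms.

At B3LYP-D3(BJ)/def2-SVP in the gas phase: electronic energies, counted from the complex of the two partners; a bond's progress is the share made of its change in Wiberg bond order between the path's two ends. This step's barrier is 11.6 kcal/mol and its reaction energy -104.6 kcal/mol. At the saddle point C4-C5 measures 2.34 Å (bond order 0.23) and N1-C7 measures 2.37 Å (bond order 0.22). 17%: so far, on the mean, the two forming bonds have come at the saddle point; over 149 steps of the class, computed alike, the median is 15%, and the middle eight tenths run from 13% to 17%: this step lies at the upper edge of that span, within a point of its end. Of these steps the half with a reaction energy of -107.9 kcal/mol or under has its saddle points at a median of 14%, the other half at 16%: 2 points apart, the more downhill half the less far along, but step by step the tie is weak (a correlation of +0.44 between reaction energy and progress; under +0.50): in this class the two halves do not part clearly; this step is of the less downhill half. Its class beside two others computed alike, in the order of their median reaction energies; each gives that median and the median of how far the bonds have come at the saddle points: this step's own class, 149 steps: -107.9 kcal/mol, 15%; 657 steps of the kind a 1,3-dipolar cycloaddition of a diazo compound to an alkene: -23.3 kcal/mol, 34%; 158 steps of the kind a loss of carbon monoxide from a furan-2,3-dione to an alpha-oxoketene: +18.8 kcal/mol, 69%. Within 2 points of the median of this step's class: there lie eight of ten or more of its steps, and so much a next step of the class has to allow for. At the more reliable ωB97M-V/def2-TZVP the median reaction energy for the 1,3-dipolar cycloaddition of a diazo compound to an alkene would be about -31 kcal/mol in place of -23.3 kcal/mol.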